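`C1C[C:5](=[O+:2][O-:8])C1.Fc1cc(F)cc(C[SH:6])c1`

Two bonds to make, C5-S6 and O8-H6, and one to break, S6-H6: that is your list for the reaction as drawn, `C1C[C:5](=[O+:2][O-:8])C1.Fc1cc(F)cc(C[SH:6])c1>>Fc1cc(F)cc(C[S:6][C:5]2([O:2][OH:8])CCC2)c1`. The step drawn here, read from left to right, is an addition of the S-H bond of a single thiol molecule across a carbonyl oxide, computed in the gas phase. What are the two molecules on the left? One is the carbonyl oxide `[O-:8][O+:2]=[C:5]1CCC1`, built on a cyclobutane ring, a ring of four carbons. The other is the thiol `Fc1cc(F)cc(C[SH:6])c1`, which has a benzene ring with two fluorine atoms meta to each other and a methylene group leading to the sulfur. Where are the reacting atoms of the carbonyl oxide? You find them at the ring carbon C5, which carries a double bond to O2. O2 bears a formal positive charge, and O8, the terminal oxygen, bears a formal negative charge. And in the thiol? There you look at S6 and H6, joined by the S6-H6 bond, with S6 also bonded to the benzylic methylene carbon. What stands on the right? One neutral molecule, `[OH:8][O:2][C:5]1([S:6]Cc2cc(F)cc(F)c2)CCC1`. The new C5-S6 bond joins the two halves of the drawing, and S6 is now a sulfide sulfur. The S6-H6 bond is lost, and the new O8-H6 bond places H6 on the terminal oxygen. C5-O2 drops to a single bond. O2 and O8 carry no formal charge on this side, and with H6 they make up a hydroperoxy group on C5. Everything here is at B3LYP-D3(BJ)/def2-SVP in the gas phase, the geometries and harmonic frequencies too; both reaction energies are differences between the separate, relaxed molecules of the two sides, product side less reactant side; the class is one in which two molecules become one; free energies are for ideal gases at 298.15 K, each species at 1 atm; the entropy term of a correction is minus that temperature times the change of entropy, so a loss of entropy gives it a plus sign. This step has an electronic reaction energy of -50.2 kcal/mol; in free energy it stands at -32.3 kcal/mol: a correction of +17.9 kcal/mol. One molecule is left where two moved and turned freely, their lost motion now vibration: the entropy term alone comes to +14.1 kcal/mol; beside the entropy term stands +3.8 kcal/mol of zero-point energy and thermal enthalpy. Leaving the class aside and counting all 30,148 computed steps in which two molecules become one, none larger than 28 non-hydrogen atoms, the median of the corrections is +18.1 kcal/mol and four in five fall between +16.0 kcal/mol and +19.8 kcal/mol; a step of an unknown class can go by the rule by the count of molecules: add 18.1 kcal/mol to its electronic reaction energy, with a margin of 2.1 kcal/mol. That margin comes from the classes counted, most of them cycloadditions, and does not hold for every class: many steps that join two molecules add only about 15 kcal/mol. In this class by itself 92 steps are counted: a median correction of +17.8 kcal/mol, with four in five from +17.0 kcal/mol to +19.1 kcal/mol; the step told here stands inside that range. To estimate the reaction energy in free energy of a further step of this class, add 17.8 kcal/mol to its electronic reaction energy and allow a margin of 1.3 kcal/mol, which is that range's greatest distance from the median and holds at least four in five of the counted corrections; the two margins come from how far the corrections scatter; the error of the level itself is in neither. On this step the rule by the count of molecules gives -32.1 kcal/mol against -32.3 kcal/mol computed: 0.2 kcal/mol apart, inside the count's margin of 2.1 kcal/mol. The class's rule on this step: -50.2 kcal/mol plus 17.8 kcal/mol gives -32.4 kcal/mol, which lies 0.1 kcal/mol from the computed -32.3 kcal/mol, inside the class's margin of 1.3 kcal/mol; the nearer estimate is the class's.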